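You ask: what happens when these two molecules meet, and how high is the climb? Good question, so let us read the drawing patiently.

In `Cl[C:6]([CH:8]=[C:3]=[O:9])=[O:5]`, C3 carries O9 by a double bond and is joined by a second double bond to C8. C8 bears one hydrogen and is joined to C6, and C6 holds a chlorine and the double bond to O5. In `COC(=O)[CH:4]=[O:10]`, C4 bears one hydrogen and the ester group, and its double bond goes to O10. The product is `COC(=O)[C@@H:4]1[O:5][C:6](Cl)=[CH:8][C:3](=[O:9])[O:10]1`. Its ring has six atoms.

Two bonds form: O5-C4 and C3-O10. C4-O10, O5-C6 and C8-C3 each drop to a single bond, and C6-C8 rises to a double bond.

As drawn, from left to right, this step is a [4+2] cycloaddition of an alpha-oxoketene with a carbonyl compound to a 1,3-dioxin-4-one.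

What would one expect from the drawing alone? The forecaster reasoned that C3 was strongly electrophilic and that O10 was the natural nucleophilic site. It expected C3-O10 to form first, with O5-C4 lagging. The forecaster reasoned that the ester group made C4 electrophilic. Closure of O5-C4 should then come smoothly with no separate intermediate, so the forecaster concluded that the path would run in one stage. The forecaster thought that the ketene was a high-energy, reactive partner, and it guessed a figure for the barrier on that ground. It pictured a geometry between reactant and product, and it concluded that the transition state would be central.

Now to the calculation. The level is B3LYP-D3(BJ)/def2-SVP in the gas phase and the energies are given in electronic energy, unless something else is named; a barrier is counted from the complex of the two partners. The bond orders are of Wiberg's kind, in the IAO basis and the charges are IAO charges.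

Take O5-C4 and C3-O10 as the two bonds to watch: at 24% of the stretch of the path in which the bonds change the electronic energy at B3LYP-D3(BJ)/def2-SVP in the gas phase is 4.8 kcal/mol above the complex of the two partners, with O5-C4 at 2.24 Å (bond order 0.11), C3-O10 at 2.19 Å (0.14).

Where does the transition state lie? The transition state comes at 51% of the stretch of the path in which the bonds change. Look again at O5-C4 and C3-O10 there: at 51% of the stretch of the path in which the bonds change the electronic energy at B3LYP-D3(BJ)/def2-SVP in the gas phase is 7.4 kcal/mol above the complex of the two partners, with O5-C4 at 2.00 Å (bond order 0.28), C3-O10 at 1.86 Å (0.37). On the place of that saddle point, the blind forecast that the transition state would be central does not hold: the two forming bonds have made 34% of their change in bond order at the transition state, on average: by that measure (under 40% early, over 60% late) it is early; where it lies on the way, in per cent of the stretch, is another measure.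

How high is the climb? The calculation gives a barrier in electronic energy above the complex of the two partners at ωB97M-V/def2-TZVP//B3LYP-D3(BJ)/def2-SVP in the gas phase that comes to 9.6 kcal/mol. Beside it stands a barrier in electronic energy above the complex of the two partners at B3LYP-D3(BJ)/def2-SVP in the gas phase that comes to 7.4 kcal/mol. The blind forecast of 13.0 kcal/mol for the barrier in electronic energy above the complex of the two partners at B3LYP-D3(BJ)/def2-SVP in the gas phase was 5.6 kcal/mol too high.

Do C3-O10 and O5-C4 change together or one after the other? The blind forecast that C3-O10 would change before O5-C4 along the path has the numbers leaning its way: they put C3-O10 ahead, though not by enough on every measure for a firm call.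

And the number of stages? The forecast that the path would run in one stage holds: the path runs in one stage.

At 51% of the stretch of the path in which the bonds change the path is not yet at its end: the energy there lies 20.5 kcal/mol above the minimum at the product end of the path. The step has a reaction energy in electronic energy between the minima at the two ends of the path at B3LYP-D3(BJ)/def2-SVP in the gas phase that comes to -13.1 kcal/mol.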